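In `CC[N:7]=[N+:8]=[N-:5].Fc1cccc([C:4]#[CH:1])c1>>CC[n:7]1[n:8][n:5][c:4](-c2cccc(F)c2)[cH:1]1`, two new bonds have to be made: N7-C1 and N5-C4. No bond is drawn as cleaved: N7, N8 and N5 stay linked as a chain of three nitrogens, and C1 stays joined to C4. N7 carries the ethyl group, C4 carries the fluorophenyl ring, and C1 carries a hydrogen. The two ends of the nitrogen chain therefore meet the two carbons, N7 at C1 and N5 at C4, whereas the central N8 gains no new partner. In the reactant, N8 is drawn with a positive formal charge and N5 with a negative one; the product is drawn with no formal charges, and its five-membered ring holds all three nitrogens and both carbons.

The step drawn here, read from left to right, is a 1,3-dipolar cycloaddition of an azide to an alkyne.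

At the saddle point the reacting atoms form a ring of five atoms. This saddle point and the minima on both sides were optimised at B3LYP-D3(BJ)/def2-SVP, and every other level named here is a single-point energy on those same structures. Three questions are open. How high does the saddle point lie above the two separated molecules? How much energy separates the two sides of the step? And how far do these numbers differ from level to level?

The level is B3LYP-D3(BJ)/def2-SVP in the gas phase, the energies are given in electronic energy and a barrier is counted from the separated molecules, unless something else is named.

For the structures as optimised, the calculation arrives at a barrier of 14.5 kcal/mol above the separated molecules, in electronic energy at B3LYP-D3(BJ)/def2-SVP in the gas phase. The step as a whole carries a -76.5 kcal/mol reaction energy between the separate, relaxed molecules of the two sides, in electronic energy at B3LYP-D3(BJ)/def2-SVP in the gas phase.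

The next level to take up is B3LYP/6-31G(d). On the same structures the saddle point comes out with a barrier of 19.5 kcal/mol above the separated molecules, in electronic energy at B3LYP/6-31G(d)//B3LYP-D3(BJ)/def2-SVP in the gas phase. The two sides of the step are then separated by a -71.5 kcal/mol reaction energy between the separate, relaxed molecules of the two sides, in electronic energy at B3LYP/6-31G(d)//B3LYP-D3(BJ)/def2-SVP in the gas phase. Going from B3LYP-D3(BJ)/def2-SVP to B3LYP/6-31G(d)//B3LYP-D3(BJ)/def2-SVP, in electronic energy in the gas phase, raises the barrier, counted from the separated molecules, by 5.0 kcal/mol.

The remaining level is M06-2X/def2-TZVP. Here the saddle point comes out with a barrier of 22.2 kcal/mol above the separated molecules, in electronic energy at M06-2X/def2-TZVP//B3LYP-D3(BJ)/def2-SVP in the gas phase. For the two sides of the step the calculation returns a -73.2 kcal/mol reaction energy between the separate, relaxed molecules of the two sides, in electronic energy at M06-2X/def2-TZVP//B3LYP-D3(BJ)/def2-SVP in the gas phase. Going from B3LYP-D3(BJ)/def2-SVP to M06-2X/def2-TZVP//B3LYP-D3(BJ)/def2-SVP, in electronic energy in the gas phase, raises the barrier, counted from the separated molecules, by 7.7 kcal/mol.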